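The case comprises the cyclobutyl member, `F[B-:8](F)([CH2:6][CH:3]=[CH2:1])[N+:5](C1CCC1)=[CH2:4]>>F[B:8](F)[N:5](C1CCC1)[CH2:4][CH2:1][CH:3]=[CH2:6]`, and the isopropyl member, `CC(C)[N+:5]([B-:8](F)(F)[CH2:6][CH:3]=[CH2:1])=[CH2:4]>>CC(C)[N:5]([B:8](F)F)[CH2:4][CH2:1][CH:3]=[CH2:6]`. Each of the two reactions drawn here, read from left to right, is a transfer of the allyl group from boron to the imine carbon within the adduct of an allylborane with an imine, over a ring of six, giving an aminoborane.

Both reactions share one core. Each molecule has B8 bearing two fluorines and an allyl chain of C6, C3 and C1, with the chain's double bond between C3 and C1. B8 is also bonded to N5, and N5 is double-bonded to the methylene carbon C4; B8 carries the formal negative charge and N5 the formal positive one. In both members C1-C4 forms and C6-B8 breaks. In the same step C3-C6 rises to a double bond, while C1-C3 and N5-C4 each drop to a single bond. The ring is that of C1, C3, C6, B8, N5 and C4. The one group that is changed is the third substituent on N5. In the cyclobutyl member it is a ring of four carbons, joined to N5 through one of them; in the isopropyl member it is a carbon bearing two methyl groups, joined to N5 through that carbon. N5, which carries this group, is a reacting atom, next to C4 at one end of the new bond and to B8 at one end of the bond that breaks. Each product is an aminoborane: N5 carries B8 with its two fluorines, C4 and the cyclobutyl or isopropyl group, and from C4 a chain runs through C1 and C3 to C6, ending in the double bond.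

Every barrier below is computed at B3LYP-D3(BJ)/def2-SVP in the gas phase; a barrier means, for both members, the height above the reactant at its lowest located minimum; which barrier is the lower is said only for gaps over 1.0 kcal/mol; both kinds of energy are computed on one set of geometries, optimised at B3LYP-D3(BJ)/def2-SVP, with the harmonic frequencies from there; the zero-point-corrected energy is the electronic energy plus the zero-point energy of the harmonic vibrations. Each member's transition state is a boat; the chair paths are not compared here. In electronic energy one finds a barrier of 13.7 kcal/mol for the cyclobutyl member and of 12.5 kcal/mol for the isopropyl member: the isopropyl member has the lower barrier, by 1.2 kcal/mol. The cyclobutyl member comes to a barrier of 13.9 kcal/mol in the zero-point-corrected energy, the isopropyl member to one of 12.8 kcal/mol, a gap of 1.1 kcal/mol with the isopropyl member as the lower. The change from electronic energy to the zero-point-corrected energy moves the cyclobutyl member's barrier by +0.2 kcal/mol and the isopropyl member's by +0.3 kcal/mol: the gap (the isopropyl member's barrier less the cyclobutyl member's) goes from -1.2 kcal/mol to -1.1 kcal/mol and so moves by 0.1 kcal/mol. Taking the counted pairs of the class together, 101 pairs of 97 reactions, a barrier's move has a median size of 0.3 kcal/mol, a gap's move one of 0.1 kcal/mol, and eight of ten gaps move by no more than 0.2 kcal/mol; 71 of the pairs have a gap that is called in electronic energy: in the zero-point-corrected energy the order is kept in 69 of these, turned round in none and too close to call in 2; this pair is one of those counted. With a further pair of the class in view, the gap in electronic energy carries over to the zero-point-corrected energy as it is, within 0.2 kcal/mol in eight cases of ten; a single barrier is another matter: its median move, 0.3 kcal/mol, is at least twice the gap's, 0.1 kcal/mol; the 0.2 kcal/mol comes from the spread of the gaps' moves and says nothing of the error of the harmonic treatment. For this pair the gap's move is 0.1 kcal/mol: within the 0.2 kcal/mol that covers eight cases of ten; the order of the two holds, with the isopropyl member the lower in electronic energy as in the zero-point-corrected energy.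

How often such an estimate holds was counted on some computed cases of the class; for further cases it may hold less often.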